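Student: How do I work out what this ring-opening costs and what it gives back, when all I have are the two drawn structures?

Here is the problem in full. The step is `N[C:1]1=[C:6]([N:9]=[O:5])C1>>N[C:1](C[C:6]#[N:9])=[O:5]`. What are the barrier and the reaction energy of this step? The convention for the answer is this: barriers are counted from the reactant as the data set optimised it; unless something else is named they are given in electronic energy, in the gas phase, at B97-D3/def2-mSVP. The saddle point and the energies at B97-D3/def2-mSVP come from the data set of Grambow, Pattanaik and Green, which checked that the motion of the imaginary mode fits the bonds that change and reports no path followed down from the saddle point; ours, on the data set's geometries, are the bond orders, the charges and any energy named at B3LYP-D3(BJ)/def2-SVP. The data set lists this step in the opposite direction: the side told here as the reactant is the one that it lists as the product, and the barrier told here is counted from the data set's own energies of the saddle point and of that side.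

Begin with the drawings. The reactant `N[C:1]1=[C:6]([N:9]=[O:5])C1` is a ring of three carbon atoms. C1 carries the amino group, C6 carries the nitroso group through N9, and a methylene carbon joins both ring carbons. C1 and C6 are drawn with a double bond between them, and N9 with a double bond to O5. The product `[N:9]#[C:6]C[C:1](N)=[O:5]` is an open chain: an amide carbon C1 with O5 on it, the same methylene carbon, and a cyano group made of C6 and N9.

Set the two drawings side by side and list the bonds. C1-C6 breaks, and the small ring is gone. O5-N9 breaks. C1-O5 forms and is drawn double in the product. C6-N9 is drawn single in the reactant and triple in the product. The four atoms C1, C6, N9 and O5 form a ring of four atoms at the transition state, so the oxygen is handed from nitrogen to carbon within one molecule.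

That leaves three questions. What does the four-membered arrangement look like at the saddle point? How far has each bond changed there? How high is the saddle point, and where does the product lie?

On the geometry, the calculation gives C1-C6 at 1.47 Å and O5-N9 at 1.31 Å and C1-O5 at 2.00 Å at the transition state. For comparison, the reactant has a C1-C6 distance of 1.34 Å in the reactant as the data set optimised it and an O5-N9 distance of 1.25 Å, while the finished carbonyl shows a C1-O5 distance of 1.22 Å in the product as the data set optimised it. The saddle point has a single imaginary frequency of 372i cm-1.

For the second question a definition is needed: by bond order is meant the Wiberg bond order in the IAO basis, by charge the IAO charge, at B3LYP-D3(BJ)/def2-SVP on the data set's geometries. The calculation gives a C1-C6 bond order of 0.98 at the transition state and a C1-O5 bond order of 0.38. Between nitrogen and its two neighbours it gives an O5-N9 bond order of 1.44 and a C6-N9 bond order of 1.44. As shares of each bond's change: C1-C6 stands at 33% of its change in bond order, O5-N9 stands at 15% of its change in bond order, and C1-O5 stands at 17% of its change in bond order. Two comparisons can be made: at the transition state, O5-N9 is less advanced than C1-C6, and at the transition state, C1-O5 is less advanced than C1-C6. Over the whole set, the three forming and breaking bonds have made 22% of their change in bond order on average at the transition state, and this is an early transition state.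

Does charge shift among the four atoms? On the two carbons of the ring bond, the calculation gives 0.15 e on C1 in the reactant as the data set optimised it and -0.01 e on C6. At the saddle point it gives 0.23 e on C1 at the transition state and -0.17 e on C6.

Now the energies. For the climb the calculation gives a barrier of 41.5 kcal/mol in electronic energy at B97-D3/def2-mSVP in the gas phase (above the reactant as the data set optimised it). For the two sides it gives a reaction energy in electronic energy at B97-D3/def2-mSVP in the gas phase (between the two sides as the data set optimised them) that comes to -102.8 kcal/mol. The way back faces a 144.2 kcal/mol reverse barrier in electronic energy at B97-D3/def2-mSVP in the gas phase (above the product as the data set optimised it).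

The answer: a barrier of 41.5 kcal/mol in electronic energy at B97-D3/def2-mSVP in the gas phase (above the reactant as the data set optimised it); a reaction energy of -102.8 kcal/mol in electronic energy at B97-D3/def2-mSVP in the gas phase (between the two sides as the data set optimised them).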